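Student: Take `C[C:8](N)([CH:3]=O)[NH:9][CH:1]=O>>[H]/[N:9]=[C:8](\C)N.O=[CH:1][CH:3]=O`: which bonds have to change, how far is the barrier of such a step corrected, and what margin do I keep on a further one?

Tutor: One bond has to be made, C3-C1, and two have to be broken, C8-C3 and N9-C1. Sorted by what happens to the bonds, this step stands with steps that start from one molecule, from two public data sets, recomputed at one level, in which likewise a carbon-carbon bond forms, a carbon-carbon bond breaks, a carbon-nitrogen bond breaks and a carbon-nitrogen single bond becomes a double bond. Of a structure only the changing bonds, and which of them have an atom in common, decide on membership; 10 non-hydrogen atoms is the largest member's size.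

The starting molecule is one open chain built on C8, a carbon with four different substituents: a methyl group, an amino group, the aldehyde carbon C3 and the nitrogen N9. C3 bears one hydrogen and a doubly bonded oxygen. N9 bears one hydrogen and the carbon C1, and C1 carries one hydrogen and a doubly bonded oxygen of its own; N9 and C1 belong to a formamide group. At the saddle point C1, C3, C8 and N9 are the reacting atoms, and they form a ring of four atoms. Two molecules come out. The new C3-C1 bond joins the two carbonyl carbons in glyoxal. C8-N9 rises to a double bond. The other product is acetamidine, in which C8 now bears the methyl group, the amino group and the imine nitrogen N9.

The two barriers told here count from the minimum at the reactant end of the path; in this class one molecule passes through the saddle point; all at B3LYP-D3(BJ)/def2-SVP in the gas phase, the geometries and harmonic frequencies too. The zero-point energy is the vibrational energy left at absolute zero; the saddle point's share less the starting point's is added to the electronic barrier. A correction of -2.2 kcal/mol leads from this step's barrier of 62.3 kcal/mol in electronic energy to 60.1 kcal/mol with zero-point energy. -3.2 kcal/mol is the median correction over 151 of the class's steps, and -4.2 kcal/mol to -2.4 kcal/mol holds four in five of them; the step told here lies over that range. An estimate for a further step of the class: its electronic barrier with 3.2 kcal/mol taken off, give or take 1.0 kcal/mol; at least four counted steps in five bear that out. Here: 62.3 kcal/mol less 3.2 kcal/mol leaves 59.1 kcal/mol, against 60.1 kcal/mol computed: 1.0 kcal/mol apart, inside the margin; the margin is the longer of that range's two sides from the median, so a step beyond the end nearer the median can still lie inside it.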